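The forecaster saw the drawn reaction, `CC(=O)[N-:9]/[N+:8](C)=[N:5]/C(F)F.C[CH:4]=[CH2:1]>>CC(=O)[N:9]1[N:8](C)[N:5](C(F)F)[CH2:1][C@H:4]1C`, and the bonds that change. It saw no length, no bond order and no energy from the calculation.

The step drawn here, read from left to right, is a 1,3-dipolar cycloaddition of an azimine to an alkene.

Partner A is `CC(=O)[N-:9]/[N+:8](C)=[N:5]/C(F)F`, which bears N5, N8 and N9, and partner B is `[CH2:1]=[CH:4]C`, which bears C1 and C4.

What can be read off the drawing? In partner A a chain of three nitrogens runs from N9 through N8 to N5. N9 carries the acetyl group and a formal negative charge, N8 carries a methyl group and a formal positive charge, and N5 carries the difluoromethyl group. In partner B the methyl group sits on C4, and C1 is the methylene end. Two new bonds form, N5-C1 and N9-C4, and a ring of five atoms closes: N9, N8, N5, C1 and C4.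

What would somebody expect from these structures alone? The forecaster reasoned that the acetyl group would leave N9 the more nucleophilic end of partner A. It reasoned that the difluoromethyl group would draw electron density from N5 and make that end the more electrophilic one. The methyl group on C4 was expected to push electron density toward C1. The forecaster concluded that N5-C1 should be the shorter of the two forming bonds at the transition state. The forecaster expected N9-C4 to be lengthened further at the methyl-bearing carbon.

The forecaster pictured both forming bonds as still long and the ring as partly closed. It concluded that the transition state would be central. For the barrier the forecaster thought of an unactivated partner B and of the delocalisation that partner A would have to give up.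

How long are the forming bonds? The reacting atoms form a ring of five atoms at this transition state, and its shape is exo. The optimised structure has N5-C1 at 2.10 Å at the transition state. The forecast of 2.10 Å for N5-C1 is exactly the calculated value and counts as a hit.

At the other end of the ring, the same structure has N9-C4 at 2.19 Å. The forecast of 2.35 Å for N9-C4 is 0.16 Å longer than the calculated value. For comparison, the calculation has N5-C1 at 1.45 Å at the product end of the path and N9-C4 at 1.48 Å.

How far have the bonds come? Here by bond order is meant the Wiberg bond order in the IAO basis, by charge the IAO charge, at B3LYP-D3(BJ)/def2-SVP. The forming bonds show an N5-C1 bond order of 0.38 at the transition state and an N9-C4 bond order of 0.33. The bonds already present in the two partners stand at an N5-N8 bond order of 1.29, an N9-N8 bond order of 1.25 and a C1-C4 bond order of 1.49. N5-C1 has made 39% of its change in bond order, and N9-C4 has made 35% of its change in bond order. The two forming bonds have made 37% of their change in bond order on average. The blind forecast that the transition state would be central does not hold: the transition state is early.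

Do the two ends keep pace? At the transition state, N5-C1 and N9-C4 are about equally far along, with a synchronicity of 0.94 at the transition state. Along the path the bonds change in one stage.

What does the step cost in energy? Unless something else is named, barriers are counted from the separated molecules and given in electronic energy, in the gas phase, at ωB97M-V/def2-TZVP//B3LYP-D3(BJ)/def2-SVP. Across the whole step the calculation has a -56.3 kcal/mol reaction energy in electronic energy between the separate, relaxed molecules of the two sides at ωB97M-V/def2-TZVP//B3LYP-D3(BJ)/def2-SVP in the gas phase.

The cost of reaching the transition state has two sides: the distortion of each partner and the interaction between them. The 8.9 kcal/mol of electronic energy to distort partner A, the 9.1 kcal/mol of electronic energy to distort partner B and the electronic interaction energy of -12.8 kcal/mol between them add up to the barrier of 5.2 kcal/mol in electronic energy above the separated molecules at B3LYP-D3(BJ)/def2-SVP in the gas phase.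

The climb that matters for this comparison comes out as a barrier of 12.1 kcal/mol in electronic energy above the separated molecules at ωB97M-V/def2-TZVP//B3LYP-D3(BJ)/def2-SVP in the gas phase. The blind forecast of 22.0 kcal/mol for the barrier in electronic energy above the separated molecules at ωB97M-V/def2-TZVP//B3LYP-D3(BJ)/def2-SVP in the gas phase lies 9.9 kcal/mol over the calculated value.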